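How high is the barrier of the step `C([CH:9]=[CH2:4])Oc1c(cc(c(N)[c:7]1)Cl)C(N[C@H]1CCN2[C@@H](C1)CCC[C@H]2C)=O>>C1N2[C@H](CCC[C@H]2C)C[C@@H](NC(c2c3OC[CH:9][CH2:4][c:7]3c(N)c(Cl)c2)=O)C1`, and how long is the forming bond at its transition state?

C7 is the radical carbon of the benzene ring, and it sits between the carbon bearing the amino group and the carbon bearing the allyl ether oxygen. The allyl group runs from that oxygen through a methylene group to C9 and on to the terminal methylene carbon C4. The amide and the bicyclic amine lie away from these atoms. C4-C7 forms and C4-C9 drops to a single bond, which leaves the radical on C9. The drawing shows a six-membered ring closure by an aryl radical on an allyl group.

The forecaster reasoned that an aryl radical should be very reactive and that a strong new carbon-carbon bond gained at the cost of a pi bond should make the addition easy. It reasoned that the tether should have to twist for C4 to reach the radical orbital, and that this should make the closure harder. The forecaster assumed that freezing the rotations of the allyl chain should add some free energy on top. It expected an early transition state with the forming bond remaining long. It also thought that the tether should hold the partners close.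

The drawn double bond appears as C4-C9 at 1.32 Å at the path's reactant end. The forming bond comes out as C4-C7 at 2.32 Å at the saddle point, next to C4-C9 at 1.35 Å at the saddle. On the length of the new bond, the forecast of 2.30 Å for C4-C7 lay 0.02 Å too short. In the closed ring the two bonds appear as C4-C7 at 1.51 Å at the product end and C4-C9 at 1.48 Å at the path's end.

For the height of the step, the scale is gas-phase free energy (298 K, 1 atm, low modes after Grimme), from the minimum on the reactant side. The source of the geometries and energies is OrbMol v2, a neural network potential. The climb comes out as an 8.7 kcal/mol barrier. The blind forecast of 9.5 kcal/mol for the barrier was 0.8 kcal/mol too high. The balance of the step is a reaction energy that comes to -36.6 kcal/mol from one end of the path to the other. The path started from a single initial conformer. The potential imitates ωB97M-V with def2-TZVPD.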